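Here is the reaction, and you begin with the groups that sit at its reacting atoms: `CC(=O)[CH:4]=[N+:8]=[N-:9].C/[N:5]=[CH:2]/CC(F)F>>CC(=O)[C@@H:4]1[N:8]=[N:9][N:5](C)[C@H:2]1CC(F)F`. The step drawn here, read from left to right, is a 1,3-dipolar cycloaddition of a diazo compound to an imine.

Take the diazo compound, `CC(=O)[CH:4]=[N+:8]=[N-:9]`. What does C4 carry? It bears one hydrogen and an acetyl group, whose carbonyl carbon is bonded straight to C4. Its third neighbour is N8, the start of a chain of two nitrogens that ends at N9. As drawn, C4 is double-bonded to N8, N8 carries a formal positive charge and N9 a formal negative charge.

Now the imine, `C/[N:5]=[CH:2]/CC(F)F`. N5 bears a methyl group and is double-bonded to C2. And C2? It carries one hydrogen and a difluoroethyl group: a methylene carbon bonded to C2, then a carbon with two fluorines and a hydrogen.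

Which bonds have to change? Two bonds form. C4-C2 is the new bond between the two carbons, and N9-N5 is the new bond between the end of the diazo chain and the imine nitrogen. C4-N8 drops to a single bond, and C2-N5 drops to a single bond. N8-N9 is drawn double on both sides of the arrow.

What is new in the product, `CC(=O)[C@@H:4]1[N:8]=[N:9][N:5](C)[C@H:2]1CC(F)F`? You find a five-membered ring of two carbons and three nitrogens, and the formal charges are gone. C4 now bears its acetyl group and hydrogen as a ring carbon, C2 its difluoroethyl group and hydrogen, and N5 its methyl group with two ring bonds.

The geometries come from B3LYP-D3(BJ)/def2-SVP; the barriers, electronic energies in the gas phase, count from the separated molecules. At B3LYP-D3(BJ)/def2-SVP this step's barrier is 18.4 kcal/mol, at ωB97M-V/def2-TZVP 22.6 kcal/mol: a move by +4.2 kcal/mol. Over 46 steps of the class, computed alike, that change has a median of +3.2 kcal/mol; its middle eight tenths run from +1.9 kcal/mol to +4.0 kcal/mol: this step lies over the upper end of that span. The barrier at B3LYP-D3(BJ)/def2-SVP with the class's median added came within 1.3 kcal/mol of the barrier at ωB97M-V/def2-TZVP in eight of ten or more of these steps: allow for as much on a next step of the class. This step's own sum, 21.6 kcal/mol, misses its barrier at ωB97M-V/def2-TZVP by 1.0 kcal/mol: within the allowance; the allowance is the longer of the span's two sides, so a step beyond the span's nearer end can still lie within the allowance; with nothing added the two barriers lie 4.2 kcal/mol apart; this step is itself among the 46 steps counted.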